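Let us look at the molecule, `C[C:7](=[O:6])[NH:5][C:1](C)(O)[NH2:8]`, and read what sits where. C1 is a carbon with four single bonds: to a methyl group, to a hydroxyl group, to the amino nitrogen N8, and to the amide nitrogen N5. N8 carries the hydrogen H8. N5 is tied on its other side to the carbonyl carbon C7, which bears a methyl group and the double-bonded oxygen O6. Now count round: C1, N5, C7, O6, H8, N8 and back to C1. That makes a ring of six reacting atoms, and this is the shape of the transition state.

What has to happen? Here is the whole reaction: `C[C:7](=[O:6])[NH:5][C:1](C)(O)[NH2:8]>>[H]/[N:8]=[C:1](\C)O.[H]/[N:5]=[C:7](/C)[OH:6]`. The molecule splits into two fragments, `[H]/[N:8]=[C:1](\C)O` and `[H]/[N:5]=[C:7](/C)[OH:6]`. C1-N5 breaks. N8-H8 breaks. O6-H8 forms. In the drawings C1-N8 rises to a double bond, N5-C7 rises to a double bond, and C7-O6 drops to a single bond. So each fragment ends with a hydroxyl group and an imine nitrogen on one carbon.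

Three questions remain open, and you will want them answered along the way. Where on the path does the transition state lie? How high is it? And does the hydrogen travel while the carbon-nitrogen link gives way, or is there a sequence?

Two conventions, then we walk. On energies, what follows is electronic energy at B3LYP-D3(BJ)/def2-SVP in the gas phase wherever nothing else is named, with each barrier counted from the minimum at the reactant end of the path. On bonds, by bond order is meant the Wiberg bond order in the IAO basis.

Begin at the reactant end of the stretch and look at three things: the distance of H8 from the oxygen, the grip of N8 on H8, and the link from C1 to the amide nitrogen. The calculation gives a clear snapshot: 1% into the stretch of the path in which the bonds change, the electronic energy at B3LYP-D3(BJ)/def2-SVP in the gas phase stands at 15.3 kcal/mol above the minimum at the reactant end of the path; O6-H8 is 2.25 Å long (bond order 0.02), N8-H8 is 1.02 Å long (0.89), C1-N5 is 1.60 Å long (0.82).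

What do you watch next? Keep your eye on the same three bonds and move on to the region of the summit. Where is that summit? According to the calculation, the transition state comes at 71% of the stretch of the path in which the bonds change. A few steps beyond it you can take stock again, for 75% into the stretch of the path in which the bonds change, the electronic energy at B3LYP-D3(BJ)/def2-SVP in the gas phase stands at 30.9 kcal/mol above the minimum at the reactant end of the path; O6-H8 is 1.46 Å long (bond order 0.24), N8-H8 is 1.13 Å long (0.63), C1-N5 is 2.45 Å long (0.15). Set the two snapshots side by side for yourself, bond by bond.

Now the question of sequence. The calculation finds that along the path O6-H8 lags behind C1-N5. For the other bond to hydrogen it finds that along the path N8-H8 lags behind C1-N5.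

And how high is the top? For the path itself the calculation gives a barrier of 31.0 kcal/mol in electronic energy above the minimum at the reactant end of the path at B3LYP-D3(BJ)/def2-SVP in the gas phase. On the same geometries, the second treatment gives a barrier of 35.0 kcal/mol in electronic energy above the minimum at the reactant end of the path at ωB97M-V/def2-TZVP//B3LYP-D3(BJ)/def2-SVP in the gas phase.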